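`C/[CH:3]=[CH:9]\[C:7](C)=[CH:5]/N`

The bonds that have to be made and reordered run along C3, C9, C7 and C5 in `C/[CH:3]=[CH:9]\[C:7](C)=[CH:5]/N>>C[CH:3]1[CH:9]=[C:7](C)[CH:5]1N`. A class here gathers steps in which the same bonds change; in this step a carbon-carbon bond forms, a carbon-carbon single bond becomes a double bond and two carbon-carbon double bonds become single bonds; its fellow members are steps that start from one molecule, from a public data set, recomputed here. Membership goes by the changing bonds and by which of them share an atom, not by what else the molecule bears; the largest member has 10 non-hydrogen atoms. The reactant is an open-chain conjugated diene with no ring and no formal charge: the double bonds C9-C3 and C7-C5 are joined through the single bond C7-C9, and C3 and C5 are the two ends of the diene. C3 bears a methyl group and one hydrogen, C9 bears one hydrogen, C7 bears a methyl group, and C5 bears an amino group and one hydrogen. The nitrogen of that amino group is the one atom in the molecule that is neither carbon nor hydrogen. The new bond C5-C3 joins the two ends of the diene. In the same step C9-C3 drops to a single bond, C7-C5 drops to a single bond, and C7-C9 rises to a double bond. At the saddle point the reacting atoms form a ring of four atoms. The product is a cyclobutene: C3 now bears its methyl group, one hydrogen and the new bond to C5; C5 now bears its amino group, one hydrogen and the new bond to C3; and C7 and C9 share the one double bond of the four-membered ring. Barriers from the minimum at the reactant end of the path, in electronic energy, in the gas phase, on geometries optimised at B3LYP-D3(BJ)/def2-SVP. This step's barrier reads 54.6 kcal/mol at B3LYP/def2-SVP and 54.5 kcal/mol at B3LYP-D3(BJ)/def2-SVP, a move by -0.1 kcal/mol. The class's own record, 388 steps computed alike: a median move of -0.5 kcal/mol, eight of ten from -1.2 kcal/mol to +0.1 kcal/mol: this step lies inside that span. The class's median move is small, -0.5 kcal/mol, so it is the allowance that counts; for a next step of this class computed alike, add the class's median to its barrier at B3LYP/def2-SVP and allow 0.7 kcal/mol either way for the barrier at B3LYP-D3(BJ)/def2-SVP: it held in eight of ten or more of these steps. Taken as it is, this step's barrier at B3LYP/def2-SVP misses the one at B3LYP-D3(BJ)/def2-SVP by 0.1 kcal/mol; the sum with the median, 54.1 kcal/mol, is 0.4 kcal/mol off, within the allowance; for this one step adding the median widens the miss. This step is one of the 388 steps counted.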